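The methoxy member: `Clc1ccccc1[C:3]#[N+:6][O-:5].CO[C:8]#[CH:2]>>CO[c:8]1[o:5][n:6][c:3](-c2ccccc2Cl)[cH:2]1`. The trifluoromethyl member: `Clc1ccccc1[C:3]#[N+:6][O-:5].FC(F)(F)[C:8]#[CH:2]>>FC(F)(F)[c:8]1[o:5][n:6][c:3](-c2ccccc2Cl)[cH:2]1`. The pair shown is made of two reactions of a single class: each time, from left to right as drawn, a 1,3-dipolar cycloaddition of a nitrile oxide to an alkyne.

Both members start from the same nitrile oxide, `[O-:5][N+:6]#[C:3]c1ccccc1Cl`, in which C3 carries a chlorophenyl ring with its chlorine ortho to C3, C3 is triple-bonded to N6, and N6 is bonded to O5, with a formal positive charge on N6 and a formal negative charge on O5. The partner on the left-hand side of each member is an alkyne with a triple bond between C2 and C8, and C2 bears a hydrogen. The right-hand side of each member is a single molecule, a neutral five-membered ring of C3, N6, O5, C8 and C2. Two new bonds stand in this ring, C3-C2 and O5-C8, and neither has a counterpart on the left-hand side. The triple bonds C3-N6 and C2-C8 are gone, with each pair of atoms still joined as neighbours in the ring, and the formal charges on N6 and O5 are gone as well. The one group changed is the substituent on C8: the methoxy group, bound through its oxygen, in the methoxy member, and the trifluoromethyl group, bound through its carbon, in the trifluoromethyl member. On the left-hand side this group sits directly on the alkyne carbon C8. On the right-hand side it sits on the same atom, now the ring carbon that carries the new O5-C8 bond and neighbours C2: in each member, on an atom whose bonds change.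

The reaction energies compared are electronic ones, for the gas phase; two reaction energies within 1.0 kcal/mol of each other are too close to call; otherwise the more negative one is named as the lower; both reaction energies are defined alike: the difference between the separate, relaxed molecules of the two sides, with the left-hand side subtracted; reactants and products keep the structures optimised at B3LYP-D3(BJ)/def2-SVP, at whichever level their energy is computed. The methoxy member has a reaction energy of -83.3 kcal/mol at B3LYP/def2-SVP, the trifluoromethyl member one of -76.3 kcal/mol, so that the methoxy member lies 7.0 kcal/mol lower. At B3LYP-D3(BJ)/def2-SVP the reaction energy of the methoxy member is -89.4 kcal/mol and that of the trifluoromethyl member -82.2 kcal/mol, so that the methoxy member lies 7.2 kcal/mol lower. The trifluoromethyl member's reaction energy less the methoxy member's equals the energy of an exchange on paper, in which the trifluoromethyl member's reaction runs forwards and the methoxy member's backwards. The step from B3LYP/def2-SVP to B3LYP-D3(BJ)/def2-SVP changes the reaction energy of the methoxy member by -6.1 kcal/mol and that of the trifluoromethyl member by -5.9 kcal/mol; the difference was +7.0 kcal/mol and becomes +7.2 kcal/mol: a change of 0.2 kcal/mol. Within the class (245 counted pairs from 172 reactions), a reaction energy shifts by 6.4 kcal/mol in the median, a difference by 0.4 kcal/mol (sizes only); eight in ten differences change by 0.9 kcal/mol at most; a lower member is named at B3LYP/def2-SVP in 162 pairs; at B3LYP-D3(BJ)/def2-SVP that member stays lower in 144, gives way in none, and the call is too close in 18; this pair was itself counted for the class. In the case of one more pair from this class, take the difference at B3LYP-D3(BJ)/def2-SVP to be its value at B3LYP/def2-SVP: within 0.9 kcal/mol of that value eight times out of ten; of the 162 ranked pairs the ranking survives in 144; single reaction energies are shifted at least twice as much, 6.4 kcal/mol against 0.4 kcal/mol in the median; the counts compare one setting with the other and give no verdict on either level. This pair's own difference changes by 0.2 kcal/mol between the two settings, within the rule's 0.9 kcal/mol; at B3LYP/def2-SVP as at B3LYP-D3(BJ)/def2-SVP, the lower reaction energy belongs to the methoxy member.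

How often such an estimate holds was counted on some computed cases of the class; for further cases it may hold less often.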